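How high is the barrier to this step, and where does its end lie against its start? The answer begins at the drawing, which joins a ketone and an iridium hydride complex.

`Cc1cc([C:6](CSc2nnnn2C2CC2)=[O:3])c(C)n1C1CC1.[IrH+:5]<-1<-2<-3<-4<-5(<-[cH]6[cH]1[cH]2[cH]4[cH-]63)[N:1](S(=O)(c1ccc(cc1)C)=O)CC[NH2:4]5>>Cc1cc([C@H:6](CSc2nnnn2C2CC2)[OH:3])c(C)n1C1CC1.[Ir+:5]<-1<-2<-3<-45(<-[cH-]6[cH]4[cH]1[cH]2[cH]36)[NH:4]CC[N:1]5S(=O)(c1ccc(C)cc1)=O`

The step is a transfer of two hydrogens, one from iridium and one from nitrogen, to a carbonyl group. The drawing puts H5 on Ir5 and H4 on N4, while O3 sits on C6. By the drawing, C6-H5 and O3-H4 form while Ir5-H5 and N4-H4 break. The neural network potential OrbMol v2 gave the geometries and energies. The ligands on Ir5 at the start include cyclopentadienyl and a tosylated ethylenediamine. The charges drawn on the metal and on its ring cancel, and the complex is neutral. C6 carries a pyrrole ring bearing methyl groups and a cyclopropyl group, and on its other side a methylene group leads through sulfur to a tetrazole ring that also bears a cyclopropyl group. The two drawn molecules lie together as a single complex at the start and at the end. In the arrangement computed, the aromatic ring on C6 faces the ring ligand of Ir5.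

The forecaster was given the structures, the type of step, the method and a remark on the start, and no number. It read the metal as a neutral hydride, with the ring ligand and N1 feeding iridium, while coordination acidified H4 and the sulfonyl group drew density from the chelate, which tempered the hydride and made H4 a better hydrogen-bond donor. It judged the ketone a poor acceptor, as the pyrrole ring on C6 donated strongly into the carbonyl, a cost only partly offset by the withdrawing arm with sulfur and tetrazole, and it allowed the aromatic ring a weak attraction to the cyclopentadienyl hydrogens. It pictured a concerted, asynchronous step from a start in which H4 already held O3 by a hydrogen bond, with the hydride moving first and the proton finishing late, and it reasoned that such a pre-assembled start called for a modest barrier. It took the end to be an amido complex holding the alcohol by a hydrogen bond, where donation from nitrogen to iridium helped, but the loss of a strong metal-hydride bond and of the ketone's conjugation left the end slightly above the start. The forecaster reasoned that an end above the start, reached from a deactivated ketone, called for a somewhat late saddle point, with Ir5-H5 stretched only moderately.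

At the transition state the hydride lies nearer to carbon than to the metal but still bridges both, and the proton is on the move. The hydride H5 travels from Ir5 to C6. Ir5-H5 is 1.59 Å in the first minimum and 1.91 Å at the saddle; the guess of 1.76 Å for Ir5-H5 in the transition state turned out 0.15 Å too short. C6-H5 is 1.24 Å at the saddle point and 1.10 Å in the second minimum; on C6-H5 in the transition structure the forecaster gave 1.50 Å, which is 0.26 Å too long. The proton H4 travels from N4 to O3. N4-H4 is 1.02 Å in the first minimum and 1.19 Å at the saddle point, and O3-H4 is 0.97 Å in the second minimum. The saddle-point length of O3-H4 is left out, as the method fixes it less well. At the saddle point the angle Ir5-H5-C6 comes to 145°, and the angle N4-H4-O3 is 164° at the saddle. The frame around the moving hydrogens shifts as well. O3-C6 passes from 1.22 Å in the first minimum to 1.33 Å at the transition state and to 1.42 Å in the second minimum. Ir5-N4 goes from 2.13 Å in the first minimum to 2.08 Å in the transition state and to 1.93 Å in the second minimum. At the saddle point Ir5-N1 is 2.06 Å; it is 2.08 Å in the first minimum and 2.04 Å in the second minimum.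

OrbMol v2 was fitted to ωB97M-V/def2-TZVPD, and a small network taught at that level on similar steps corrected the electronic energies. Zero-point energy is not part of the electronic energies, while a hydrogen moves in this step. Values are gas-phase electronic energy, measured from the first minimum. The step demands a climb of 23.2 kcal/mol to the saddle point. Just one starting conformer and arrangement of the partners was followed. The end lies 8.4 kcal/mol above the start, which leaves a return barrier of 14.8 kcal/mol. The guess for the barrier, 10.0 kcal/mol, turned out 13.2 kcal/mol too low. On end minus start the forecaster offered 4.0 kcal/mol, which is 4.4 kcal/mol too low.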